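Start with the drawn structure, `CC(C)(C)O[C:4]([CH2:5][O:2][CH:9]=[CH2:3])=[CH2:1]`. C4 carries a tert-butoxy group through its oxygen and is double-bonded to the methylene end C1. Its other neighbour is C5, a methylene group joined to O2. O2 in turn carries C9, and C9 is double-bonded to the methylene end C3. The reacting atoms run C1, C4, C5, O2, C9, C3 in a chain. The tert-butoxy group on C4 is the one group on that chain other than hydrogen, and C1 and C3 stand unsubstituted at the two ends.

What has to happen to these atoms? The new bond C3-C1 forms and O2-C5 breaks. C9-O2 rises to a double bond, and C5-C4 rises to a double bond. C3-C9 drops to a single bond, and C4-C1 drops to a single bond. Written out, the change is `CC(C)(C)O[C:4]([CH2:5][O:2][CH:9]=[CH2:3])=[CH2:1]>>CC(C)(C)O[C:4](=[CH2:5])[CH2:1][CH2:3][CH:9]=[O:2]`, and it ends in the aldehyde `C=C(CCC=O)OC(C)(C)C`.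

Where, then, is the fork? Both paths make and break the same bonds, and both start from the same structure. They go by two names: at the transition state the reacting atoms form a ring of six atoms, a boat on one path and a chair on the other.

From the structures one would expect the shape of this ring to matter. In the boat the two halves of the ring should sit eclipsed above one another. The forecaster reasoned that the chair would stagger these halves and avoid that eclipsing. It argued that no tether or ring fusion would force the boat, and that the unsubstituted ends C1 and C3 would give the boat no help. The tert-butoxy group on C4 should be tolerated in either shape. The forecaster expected that the chair transition state would lie below the boat. It also expected a gap of the usual size for an open-chain compound of this kind.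

What follows is electronic energy at ωB97M-V/def2-TZVP on geometries from B3LYP-D3(BJ)/def2-SVP in the gas phase wherever nothing else is named, with each barrier counted from the reactant at its lowest located minimum. As for the ordering of the two paths, the blind forecast that the chair path would have the lower barrier holds: the barrier in electronic energy above the reactant at its lowest located minimum at ωB97M-V/def2-TZVP//B3LYP-D3(BJ)/def2-SVP in the gas phase on the boat path, 39.1 kcal/mol, is higher than that on the chair path, 36.5 kcal/mol. The blind forecast of 6.0 kcal/mol for the gap by which the chair path would lie below the other, both barriers taken in electronic energy above the reactant at its lowest located minimum at ωB97M-V/def2-TZVP//B3LYP-D3(BJ)/def2-SVP in the gas phase, came out 3.4 kcal/mol too large.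

What does the gap itself come to? The barrier in electronic energy above the reactant at its lowest located minimum at ωB97M-V/def2-TZVP//B3LYP-D3(BJ)/def2-SVP in the gas phase of the chair path lies 2.6 kcal/mol below that of the boat path. At the fork, the chair path is favoured over the boat path, of the paths computed.

What do the two saddle points look like? The bonds to measure are the forming C3-C1 and the breaking O2-C5. The boat structure shows C3-C1 at 2.43 Å and O2-C5 at 1.94 Å at the boat transition state. The chair structure shows C3-C1 at 2.39 Å and O2-C5 at 1.91 Å at the chair transition state. Set side by side, C3-C1 at the chair transition state, 2.39 Å, is shorter than that bond at the boat transition state, 2.43 Å.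

How far has each of these bonds come within its own structure? Bond orders and charges enter here, and the charges are IAO charges and the bond orders are of Wiberg's kind, in the IAO basis, at B3LYP-D3(BJ)/def2-SVP. O2-C5 is further along than C3-C1 at the boat transition state, and O2-C5 is further along than C3-C1 at the chair transition state.

Where along the path do the saddle points stand? The transition state is central in both paths.

And the charges on the four atoms at the ends of the forming and the breaking bond? The two paths are about the same in the charge on C3, the charge on O2, the charge on C5 and the charge on C1, all at the transition state.

Both paths end in the one product drawn above. The reaction energy in electronic energy between the separate, relaxed molecules of the two sides at ωB97M-V/def2-TZVP//B3LYP-D3(BJ)/def2-SVP in the gas phase on the boat path, -19.9 kcal/mol, and that on the chair path, -19.9 kcal/mol, are about the same.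

A second pair of barriers stands beside the first: the barrier in electronic energy above the reactant at its lowest located minimum at B3LYP-D3(BJ)/def2-SVP in the gas phase on the boat path, 33.2 kcal/mol, is higher than that on the chair path, 30.9 kcal/mol.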